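Looking at `O=C/[CH:1]=[C:5](/[C:9](=O)O)[NH2:8]>>O=C[CH:1]([C:9](=O)O)[C-:5]=[NH2+:8]`, which bonds have to change, and how high is the barrier of this step?

C9-C1 has to form and C9-C5 has to break. A carbon-carbon bond forms, a carbon-carbon bond breaks, a carbon-nitrogen single bond becomes a double bond and a carbon-carbon double bond becomes a single bond: this step and the other members of its class, steps that start from one molecule, taken from a public data set and computed anew, share this pattern of bonds. Membership goes by the changing bonds and by which of them share an atom, not by what else the molecule bears; the largest member has 10 non-hydrogen atoms.

Start with the reactant. It is an open chain of four carbons, with a carboxylic acid group at one end and a formyl group at the other, and no atom in it carries a formal charge. Its carbon-carbon double bond joins C5 and C1. C5 bears the amino group, whose nitrogen is N8, and also C9, the carbon of the carboxylic acid group. C1 bears one hydrogen and the formyl group. The carboxylic acid group changes its point of attachment, from C5 to the neighbouring C1. At the saddle point three of the four labelled atoms form a ring: C1, C5 and C9, and N8 lies outside it. C5-N8 rises to a double bond, and C5-C1 drops to a single bond. In the product C1 bears four groups: its hydrogen, the formyl group, the carboxylic acid group and C5. C5 has only two neighbours, C1 and N8, and carries a formal negative charge, while N8, with its two hydrogens, carries a formal positive charge.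

B3LYP-D3(BJ)/def2-SVP, gas phase, for energies, geometries and harmonic frequencies alike; in this class one molecule passes through the saddle point, and both barriers count from the minimum at the reactant end of the path. To the electronic barrier is added the change in zero-point energy, the energy that a molecule's vibrations keep even at absolute zero. This step's barrier: 75.1 kcal/mol in electronic energy, 73.1 kcal/mol with zero-point energy; the correction is -2.0 kcal/mol. -2.0 kcal/mol is the median correction over 110 of the class's steps, and -2.6 kcal/mol to -1.6 kcal/mol holds four in five of them; the step told here lies inside that range. On a further step of the class take 2.0 kcal/mol off the electronic barrier and keep a margin of 0.6 kcal/mol: that held in at least four of five counted steps. Here: 73.1 kcal/mol with the median correction, 73.1 kcal/mol by the calculation: 0.0 kcal/mol apart, inside the margin.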